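`O=[C:7]=[CH:8]/[CH:4]=[C:5](/c1ccccc1F)[CH:9]=[CH2:1]`

Apart from the oxygen on C7, the chain of six carbons in `O=[C:7]=[CH:8]/[CH:4]=[C:5](/c1ccccc1F)[CH:9]=[CH2:1]>>O=[C:7]1[CH2:1][CH:9]=[C:5](c2ccccc2F)[CH:4]=[CH:8]1` carries one substituent: C5 bears a phenyl ring, and that ring holds a fluorine on the carbon next to the one joined to C5. Everything else on the chain is hydrogen. C8, C4 and C9 hold one hydrogen each, C1 is a methylene end with two, and C7 holds none.

What, then, is the starting molecule? It is an open chain with the ketene at one end and the methylene end at the other. C7 is double-bonded to the oxygen and also to C8. A single bond leads from C8 to C4, a double bond joins C4 to C5, a single bond joins C5 to C9, and a double bond joins C9 to C1. Double and single bonds alternate along the whole chain from C7 to C1.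

And what is the product? Its carbons form a closed ring of six, and C7 is now a ring carbonyl carbon. Going round from C7 one way gives C1, C9 and C5; going round the other way gives C8, C4 and C5. C5 therefore stands opposite C7 in the ring, with the fluorinated phenyl ring still on it. C1 is a ring methylene next to the carbonyl carbon.

The step drawn here, read from left to right, is a six-electron ring closure of a dienylketene to a cyclohexa-2,4-dienone.

Which bonds change between these two structures? One bond is new: C7-C1 forms, joining the ketene carbon to the methylene end, so the two ends of the chain meet and the ring closes. The other five bonds of the ring are already present in the chain, and each of them changes its order. C7-C8 drops to a single bond. C4-C5 drops to a single bond. C9-C1 drops to a single bond. C8-C4 rises to a double bond. C5-C9 rises to a double bond.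

What stays as it was? Every hydrogen stays on its carbon, the carbon-oxygen double bond stays on C7, and the fluorinated phenyl ring stays on C5.

A bond's progress is the share made of its change in Wiberg bond order from end to end of the path; the energies, electronic, in the gas phase, at B3LYP-D3(BJ)/def2-SVP, count from the minimum at the reactant end of the path.

The barrier comes to 6.5 kcal/mol, the reaction energy to -28.7 kcal/mol.

At the saddle point C7-C1 measures 2.20 Å (bond order 0.28).

The 94 steps of its class, computed alike, have a median of 28% for how far the forming bond has come at the saddle point, and eight of ten lie between 25% and 29%; here it is 27%: this step lies inside that span.

Halved at the median of their reaction energies, -28.2 kcal/mol, these steps show a median of 27% at the saddle points of the more downhill half and of 28% in the other half: within a point of each other: in this class the two halves do not part; this step is of the more downhill half.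

Three classes, computed alike and ordered by their median reaction energies, each with that median and, behind it, the median of how far the bonds have come at its saddle points: 274 steps of the kind a retro-Diels-Alder loss of dinitrogen from a 3,6-dihydropyridazine to a diene: -31.5 kcal/mol, 38%; this step's own class, 94 steps: -28.2 kcal/mol, 28%; 54 steps of the kind an ester pyrolysis (syn elimination of an acid from a carboxylic or carbonic ester): +9.6 kcal/mol, 53%.

On a next step of this step's class allow for 3 points to either side of the class's median: eight of ten or more of its steps lie within that.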